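We begin where the forecaster began, with the step on the board: `CC(=O)/[CH:3]=[CH:5]/[CH2:4][S@@:6](C)=[O:8]>>CC(=O)[C@@H:3]([CH:5]=[CH2:4])[O:8][S:6]C`. The forecaster reasoned that O8 should swing over to attack C3 and that C4-S6 should loosen in the same motion. As drawn, from left to right, this step is a [2,3]-sigmatropic rearrangement of an allylic sulfoxide or selenoxide (the Mislow-Evans type).

Let us read the drawing. C3 carries the acetyl group and is double-bonded to C5. C4 is the methylene carbon that holds S6, and S6 also carries a methyl group and O8. Going across the arrow, C3-O8 forms and C4-S6 breaks. C3-C5 drops to a single bond, C5-C4 rises to a double bond, and S6-O8 drops to a single bond.

We follow the reasoning on the barrier now. The forecaster reasoned that the acetyl group on C3 should make the alkene electron-poor and that conjugation should stabilize the reactant. It expected C3 to be a reluctant terminus for an oxygen nucleophile of weak basicity. The forecaster reasoned that part of the enone conjugation would have to be sacrificed on the climb, and that the barrier should stand above that of a simple allyl methyl sulfoxide.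

Where should the transition state sit? The forecaster expected the product to lose the conjugation between alkene and ketone. It expected the new vinyl group to stand isolated and the sulfur-oxygen bond to be weaker there. The product end should then be the less stable side, and the transition state should lean toward it. The forecaster judged that such cyclic transition states should stay balanced, and it concluded that this one would be central. The forecaster pictured both partial bonds as long and of comparable extension.

With that on the board, we turn to the calculation. The optimised transition state is s-cis, with a ring of five reacting atoms: the carbonyl group on C3 has its oxygen on the same side of its bond to C3 as the double bond C3-C5.

We take the new bond from its finished form. The product has C3-O8 measuring 1.43 Å at the product end of the path. Back along the path, the computed geometry has C3-O8 measuring 2.04 Å at the transition state. Concerning this distance, the forecast of 2.05 Å for C3-O8 was 0.01 Å too long, which counts as a hit.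

Now the bond that breaks. We start from C4-S6 measuring 1.90 Å at the reactant end of the path, and the computed structure then has C4-S6 measuring 2.63 Å at the transition state. The forecast of 2.35 Å for C4-S6 was 0.28 Å too short.

How high is the climb? Energies are given in electronic energy at ωB97M-V/def2-TZVP//B3LYP-D3(BJ)/def2-SVP in the gas phase, unless something else is named, and a barrier is counted from the minimum at the reactant end of the path. In the calculation the climb comes out as a barrier in electronic energy above the minimum at the reactant end of the path at ωB97M-V/def2-TZVP//B3LYP-D3(BJ)/def2-SVP in the gas phase that comes to 25.9 kcal/mol. The blind forecast of 25.0 kcal/mol for the barrier in electronic energy above the minimum at the reactant end of the path at ωB97M-V/def2-TZVP//B3LYP-D3(BJ)/def2-SVP in the gas phase was 0.9 kcal/mol too low, which counts as a hit.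

Where does the charge sit, and how far have the bonds come? By bond order is meant the Wiberg bond order in the IAO basis, by charge the IAO charge, at B3LYP-D3(BJ)/def2-SVP. On sulfur the calculation places 1.04 e on S6 at the reactant end of the path and 0.63 e on S6 at the transition state. The oxygen shows -0.86 e on O8 at the reactant end of the path and -0.67 e on O8 at the transition state. At one carbon end of the allyl unit we write -0.19 e on C3 at the reactant end of the path and -0.08 e on C3 at the transition state. At the other end we write -0.38 e on C4 at the reactant end of the path and -0.26 e on C4 at the transition state.

Now the bonds themselves. Around the ring we find a C5-C4 bond order of 1.58, a C3-C5 bond order of 1.35 and an S6-O8 bond order of 1.15. The two bonds drawn as forming and breaking show a C3-O8 bond order of 0.38 and a C4-S6 bond order of 0.26. C3-O8 stands at 38% of its change in bond order, and C4-S6 stands at 67% of its change in bond order. Along the path the bonds change in one stage, and along the path C3-O8 lags behind C4-S6. The two forming and breaking bonds have made 53% of their change in bond order on average at the transition state. The blind forecast that the transition state would be central holds: the transition state is central.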